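Start with what hangs on the reacting atoms in `O=[N+]([O-])c1ccc(/[CH:7]=[CH:9]/[CH2:5][B:1]2OCCO2)cc1>>O=[N+]([O-])c1ccc([C@@H:7]([CH:9]=[CH2:5])[B:1]2OCCO2)cc1`: C7 carries a hydrogen and a para-nitrophenyl ring, C5 carries two hydrogens and B1, and C9 between them has one hydrogen. The step drawn here, read from left to right, is a 1,3-borotropic shift of an allylboron compound.

Reactant side. The chain C7, C9, C5 is an allyl unit: C7 and C9 are joined by a double bond, with the aryl ring and C5 trans across it as drawn, and C5-C9 is a single bond. The aryl ring is a benzene ring with two substituents para to each other, the nitro group and C7. The nitro group is drawn with a positive nitrogen and a negative oxygen, and these are the sole formal charges, so the molecule is neutral overall. B1 has three neighbours: C5 and two oxygens. The boron ester ring has five members, namely boron, two oxygens and two methylene carbons, and it stays intact in the drawing of the product.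

Four bonds change as drawn. B1-C5 breaks. B1-C7 forms. C5-C9 rises to a double bond, and C9-C7 drops to a single bond. The hydrogen count on each chain carbon stays put: one on C7, one on C9, two on C5. New in the product: C7 now bears a hydrogen, the aryl ring, B1 and C9, four different groups, and it is a stereocentre drawn as one enantiomer, while C5 is a terminal methylene carbon in a vinyl group with C9.

Counted from the reactant at its lowest located minimum: electronic energies, gas phase, geometries from B3LYP-D3(BJ)/def2-SVP throughout. Between M06-2X/def2-TZVP and ωB97M-V/def2-TZVP this step's barrier moves by +1.7 kcal/mol: from 38.7 kcal/mol to 40.4 kcal/mol. In its class, 49 steps computed alike, the same change comes to +1.6 kcal/mol in the median and to between +1.3 kcal/mol and +1.7 kcal/mol in eight of ten: this step lies at the upper edge of that span. A next step of this class computed alike: its barrier at M06-2X/def2-TZVP plus the class's median, give or take 0.3 kcal/mol, is what to expect at ωB97M-V/def2-TZVP: it held in eight of ten or more of these steps. For this step the sum is 40.3 kcal/mol and the barrier at ωB97M-V/def2-TZVP 40.4 kcal/mol: 0.1 kcal/mol apart, within the allowance; without the median added the miss is 1.7 kcal/mol; this step is itself among the 49 steps counted.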